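`C[C:2]#[C:9][CH2:7][O:8][S@:4](=O)c1cccc(Cl)c1`

A methyl group sits on C2 and a chlorine-bearing phenyl ring on S4 in the reaction as drawn: `C[C:2]#[C:9][CH2:7][O:8][S@:4](=O)c1cccc(Cl)c1>>C[C:2](=[C:9]=[CH2:7])[S:4](=O)(c1cccc(Cl)c1)=[O:8]`. C2 is triply bonded to C9, and C9 is joined to the methylene carbon C7. C7 holds O8, and O8 links to S4, a sulfur that also carries a second, doubly bound oxygen.

The step drawn here, read from left to right, is a [2,3] rearrangement of a propargyl sulfinate to an allenyl sulfone.

Which bonds have to change? C2-S4 forms, so the sulfur ends up on the methyl-bearing carbon, and C7-O8 breaks, so the methylene carbon parts from the oxygen. C9-C7 rises to a double bond and O8-S4 gains double-bond character, while C2-C9, triple on the left, is drawn double on the right.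

What connects the two bonds that are formed and broken? The atoms S4, O8, C7, C9 and C2 make up one chain, and the new bond joins its two ends. At the transition state the reacting atoms form a ring of five atoms.

How long are the two bonds at that point? The optimised structure has C2-S4 at 2.28 Å and C7-O8 at 1.88 Å at the transition state. The carbon-oxygen bond starts from C7-O8 at 1.43 Å at the reactant end of the path, and the new bond ends with C2-S4 at 1.82 Å at the product end of the path.

How far has each bond come? The bond orders are of Wiberg's kind, in the IAO basis and the charges are IAO charges, at B3LYP-D3(BJ)/def2-SVP. The saddle point has a bond order of 0.32 for C2-S4 at the transition state and a bond order of 0.48 for C7-O8. In terms of progress, C2-S4 stands at 43% of its change in bond order, and C7-O8 stands at 49% of its change in bond order.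

And the bonds of the chain between them? Here the calculation has a bond order of 1.39 for C9-C7, a bond order of 0.97 for O8-S4 and a bond order of 2.28 for C2-C9.

Where does the saddle point lie between the two ends? On average the two forming and breaking bonds stand at 46% of their change in bond order, with a synchronicity of 0.94 at the transition state. This is a central transition state. Along the path the bonds change in one stage.

What happens to the charge on the two atoms of the sulfur-oxygen link as the carbon-oxygen bond stretches? The oxygen goes from a charge of -0.56 e on O8 at the reactant end of the path to a charge of -0.71 e on O8 at the transition state. The sulfur goes from a charge of 1.24 e on S4 at the reactant end of the path to a charge of 1.50 e on S4 at the transition state.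

How high is the climb? Now the energies: the setting, unless another is named: electronic energy, ωB97M-V/def2-TZVP//B3LYP-D3(BJ)/def2-SVP, the gas phase, with a barrier measured from the reactant at its lowest located minimum. The climb comes out as a 32.8 kcal/mol barrier at ωB97M-V/def2-TZVP//B3LYP-D3(BJ)/def2-SVP in the gas phase, in electronic energy, above the reactant at its lowest located minimum.

Where does the step end? The path closes at the allenyl sulfone `C=C=C(C)S(=O)(=O)c1cccc(Cl)c1`, with a reaction energy of -12.2 kcal/mol at ωB97M-V/def2-TZVP//B3LYP-D3(BJ)/def2-SVP in the gas phase, in electronic energy, between the reactant and the product, each at its lowest located minimum.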